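The step `C[C:5]#[N+:7][N-:4]/[CH:2]=[N:8]/c1ccc(F)cc1>>C[c:5]1[n:7][n:4][cH:2][n:8]1-c1ccc(F)cc1` has one bond to make, C5-N8, and none to break. C5 carries the methyl group, N8 carries the fluorophenyl group, and C2 bears one hydrogen. The step drawn here, read from left to right, is a ring closure of an N-imidoyl nitrile imine to a 4H-1,2,4-triazole. The atoms that lie between the two ends of the new bond are N7, N4 and C2. The product is a ring of five atoms, three of them nitrogen. Reading the two drawings side by side, C2-N8 drops to a single bond, N4-C2 rises to a double bond, and the triple bond C5-N7 becomes a ring bond. N7 carries a formal positive charge and N4 a formal negative one; the product as drawn has neither.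

For the discussion of these changes, by bond order is meant the Wiberg bond order in the IAO basis, by charge the IAO charge, at B3LYP-D3(BJ)/def2-SVP. Several questions are then open. How close do C5 and N8 stand at the saddle point? How far has each bond moved by that stage? Does charge shift at the two ends of the new bond on the way there? How high is the climb, and where does the step end?

The saddle point is characterised by a single imaginary frequency of 203i cm-1. Its optimised structure has C5-N8 measuring 2.46 Å at the transition state, and the ring bond ends up with C5-N8 measuring 1.38 Å at the product end of the path. The new bond shows a C5-N8 bond order of 0.19 at the transition state, and C5-N8 stands at 11% of its change in bond order. Along the chain joining the two ends, the calculation has an N4-C2 bond order of 1.26, a C5-N7 bond order of 2.29 and a C2-N8 bond order of 1.63. The saddle point is early, and the path runs in one stage.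

Now the two ends of the new bond. The carbon end goes from a charge of 0.10 e on C5 at the reactant end of the path to a charge of 0.17 e on C5 at the transition state. The nitrogen end goes from a charge of -0.36 e on N8 at the reactant end of the path to a charge of -0.35 e on N8 at the transition state.

The remaining questions concern energy. Energies are given in electronic energy at ωB97M-V/def2-TZVP//B3LYP-D3(BJ)/def2-SVP in the gas phase and a barrier is counted from the minimum at the reactant end of the path, unless something else is named. The climb to the saddle point comes out as a 4.8 kcal/mol barrier in electronic energy above the minimum at the reactant end of the path at ωB97M-V/def2-TZVP//B3LYP-D3(BJ)/def2-SVP in the gas phase. The step closes with a reaction energy of -56.8 kcal/mol in electronic energy between the minima at the two ends of the path at ωB97M-V/def2-TZVP//B3LYP-D3(BJ)/def2-SVP in the gas phase.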